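Look at what you have on the board: `CNC(N)[CH:8]=[O:7].[H][H]>>CNC(N)[CH2:8][OH:7]`. On the left you see an aldehyde carbon, C8, double-bonded to O7 and carrying one hydrogen of its own. Its only other neighbour is a carbon that bears an amino group and a methylamino group. The partner is the hydrogen molecule, Ha-Hb, which has no groups on it at all.

What has to happen? Reading from left to right, C8-Hb forms, O7-Ha forms and Ha-Hb breaks, while C8-O7 drops to a single bond. So two bonds form and one breaks, and at the transition state the reacting atoms C8, O7, Ha and Hb make up a ring of four atoms.

What would you say from these drawings alone? Here is how a forecaster reasoned. The forecaster pictured the hydrogen molecule splitting in a four-centre arrangement, with Hb going to C8 as a hydride-like fragment and Ha going to O7 as a proton-like fragment. It argued that such additions are strongly disfavoured orbitally, since the hydrogen molecule has no low-lying acceptor suited to the carbonyl. The forecaster mistakenly thought that the two nitrogen groups would make C8 a slightly poorer acceptor, when in fact they sit on a saturated carbon and withdraw electrons inductively; on that premise it expected them to push the barrier up a little. It reasoned that Ha-Hb must stretch substantially before either new bond is worth much, so Ha-Hb should change before O7-Ha. The forecaster reasoned that the breaking bond is a very strong one and that the products gain only modestly; it concluded that the transition state should be late. It pictured the whole motion as one concerted event through one transition state, with no discrete intermediate.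

Now walk along the path with the calculation. You need a convention for the energies: barriers are counted from the complex of the two partners; unless something else is named they are given in electronic energy, in the gas phase, at B3LYP-D3(BJ)/def2-SVP. For the bonds, bond orders are Wiberg bond orders in the IAO basis and charges are IAO charges.

Keep your eye on three distances, C8-Hb, O7-Ha and Ha-Hb, each with its bond order. At 1% of the stretch of the path in which the bonds change the electronic energy at B3LYP-D3(BJ)/def2-SVP in the gas phase is 30.3 kcal/mol above the complex of the two partners, with C8-Hb at 1.94 Å (bond order 0.02), O7-Ha at 1.87 Å (0.00), Ha-Hb at 0.76 Å (0.86).

Next, go to the top of the climb. How high is it? The calculation puts the saddle point at a barrier of 69.9 kcal/mol in electronic energy above the complex of the two partners at B3LYP-D3(BJ)/def2-SVP in the gas phase. Beside it stands a barrier of 70.7 kcal/mol in electronic energy above the complex of the two partners at ωB97M-V/def2-TZVP//B3LYP-D3(BJ)/def2-SVP in the gas phase. On the height of the climb, the blind forecast of 70.0 kcal/mol for the barrier in electronic energy above the complex of the two partners at B3LYP-D3(BJ)/def2-SVP in the gas phase came out 0.1 kcal/mol too high, which counts as a hit.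

Where along the path does this saddle point lie? The transition state lies at 54% of the stretch of the path in which the bonds change. The blind forecast that the transition state would be late does not hold: judged by how far the bond changes have come, the transition state is central.

Now take each bond on its own. At which place in the stretch does each one pass the middle of its change? Ha-Hb reaches half of its change at 40% of the stretch of the path in which the bonds change. For the two new bonds, C8-Hb reaches half of its change at 61% of that stretch, and O7-Ha reaches half of its change at 67% of that stretch.

Now the sequence. The blind forecast that Ha-Hb would change before O7-Ha along the path has the numbers leaning in its favour: they put Ha-Hb ahead, though not by enough on every measure for a firm call. The forecast that the path would run in one stage holds: along the path the bonds change in one stage.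

Go on to the last point of the stretch that you will look at here, with the same three distances in view. At 95% of the stretch of the path in which the bonds change the electronic energy at B3LYP-D3(BJ)/def2-SVP in the gas phase is 22.8 kcal/mol above the complex of the two partners, with C8-Hb at 1.28 Å (bond order 0.88), O7-Ha at 0.99 Å (0.77), Ha-Hb at 1.48 Å (0.01). At 95% of that stretch the path is not yet at its end: the energy there lies 39.3 kcal/mol above the minimum at the product end of the path. The whole step comes to a reaction energy of -16.5 kcal/mol in electronic energy between the minima at the two ends of the path at B3LYP-D3(BJ)/def2-SVP in the gas phase.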